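`[H]/N=C(/C)[CH:5]=[CH2:2].C[NH:6][CH3:1]`

H1-C2 and H6-C5 have to be made, and C1-H1 and N6-H6 have to be broken, in `[H]/N=C(/C)[CH:5]=[CH2:2].C[NH:6][CH3:1]>>C[N:6]=[CH2:1].[H]/N=C(/C)[CH2:5][CH3:2]`. The class of this step gathers steps that start from two molecules, drawn from a public data set and recomputed alike, in each of which, as here, two carbon-hydrogen bonds form, a carbon-hydrogen bond breaks, a hydrogen-nitrogen bond breaks, a carbon-nitrogen single bond becomes a double bond and a carbon-carbon double bond becomes a single bond. In the steps of one class the same bonds change and the same ones share an atom; the members have at most 10 non-hydrogen atoms.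

What are the two molecules? One is an open-chain imine with four carbons: the imine carbon bears a methyl group and a vinyl group, and the imine nitrogen bears one hydrogen. C5 is the inner carbon of the vinyl group, attached to the imine carbon and carrying one hydrogen, and C2 is the methylene end. The other molecule is dimethylamine: N6 carries H6 and two methyl groups, and C1 is the carbon of one of these groups, with H1 among its three hydrogens.

What becomes of the heavy-atom bonds? C1-N6 rises to a double bond, and C5-C2 drops to a single bond. At the saddle point the reacting atoms form a ring of six atoms.

What is new in the products? The amine has become an imine: N6 bears a methyl group and no hydrogen, and C1 is a methylene end. In the other product, a saturated chain runs from the imine carbon, with C5 now a methylene carbon and C2 a methyl carbon.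

Geometries from B3LYP-D3(BJ)/def2-SVP; on them electronic energies in the gas phase, barriers from the separated molecules.

This step's barrier reads 37.7 kcal/mol at B3LYP/def2-SVP and 31.4 kcal/mol at B3LYP-D3(BJ)/def2-SVP, a move by -6.3 kcal/mol. Eight of ten of the 62 steps of its class computed alike show a move between -6.9 kcal/mol and -4.6 kcal/mol, with a median of -5.6 kcal/mol: this step lies inside that span. The rule to carry over to a next step of this class computed alike: barrier at B3LYP/def2-SVP plus the class's median gives the barrier at B3LYP-D3(BJ)/def2-SVP, within 1.3 kcal/mol for eight of ten or more of the steps counted. This step's own barriers, 37.7 kcal/mol at B3LYP/def2-SVP and 31.4 kcal/mol at B3LYP-D3(BJ)/def2-SVP, differ by 6.3 kcal/mol; the sum with the median, 32.1 kcal/mol, is 0.7 kcal/mol off, within the allowance. This step is itself among the 62 steps counted.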